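A: The forecaster had the structures, the bonds that change, the level and the medium in front of it. It saw no number of the calculation. This is the step as it saw it: `O=[N+]([O-])c1cccc([C:6]#[C:1][CH2:8][S:5][CH:2]=[CH2:3])c1>>O=[N+]([O-])c1cccc([C:6]([CH2:3][CH:2]=[S:5])=[C:1]=[CH2:8])c1`

B: Read the left side for me, atom by atom.

A: A benzene ring carries a nitro group and, meta to it, the alkyne carbon C6. C6 is triply bonded to C1, and C1 is joined to the methylene carbon C8. C8 is bonded to the sulfur S5, S5 to the vinyl carbon C2, and C2 is doubly bonded to the terminal carbon C3.

B: And the right side?

A: C6 still bears the aryl ring, but it now holds C3 as well and is doubly bonded to C1, which is doubly bonded to C8 in turn. C3 has become a methylene carbon joined to C2, and C2 is doubly bonded to S5.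

B: So which bonds change as drawn?

A: C3-C6 forms and S5-C8 breaks. C2-S5 rises to a double bond, C8-C1 rises to a double bond and C3-C2 drops to a single bond. C1-C6 goes from a triple bond to a double bond. At the transition state the reacting atoms form a ring of six atoms: C3, C2, S5, C8, C1 and C6.

A: The step drawn here, read from left to right, is a propargyl Claisen-type [3,3]-sigmatropic rearrangement to an allene.

B: What did the forecaster make of the breaking side?

A: The forecaster thought the sulfur-carbon bond would be long and weak beside an oxygen-carbon bond, so the breaking side should be not very demanding. It expected sulfur to give up its bond to the saturated carbon readily while taking on a double bond to C2.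

B: And the forming side?

A: The forecaster reasoned that the nitrophenyl group would draw electron density from the alkyne terminus, and that C6 would become a better acceptor for C3, but it mistook the polarity: an electron-withdrawing ring makes the far alkyne carbon, C1, the electrophilic one.

B: What would keep the barrier up, then?

A: The forecaster expected the linear alkyne to have to bend, and that bending should cost enough to keep the barrier from being low.

B: What shape of saddle point did it picture?

A: The forecaster expected a roughly synchronous shift, with S5-C8 stretching from a longer starting length than the forming C3-C6 would need to span. It reasoned that both bonds should stand near the middle of their change and that the product should lie not strongly below the reactant, so it concluded that the transition state would be central.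

B: Now the height of the climb. How do we read the energies?

A: Unless the sentence names something else, read every energy as free energy (harmonic, 1 M) at ωB97M-V/def2-TZVP on geometries from B3LYP-D3(BJ)/def2-SVP in the gas phase and every barrier as measured from the minimum at the reactant end of the path.

B: Does a continuum medium move the climb?

A: At B3LYP-D3(BJ)/def2-SVP, in electronic energy, the SMD (solvation model based on density) continuum model of acetonitrile in place of the gas phase moves the barrier, counted from the reactant at its lowest located minimum, by 0.1 kcal/mol: the two values count as about the same. At B3LYP-D3(BJ)/def2-SVP, in electronic energy, the SMD (solvation model based on density) continuum model of toluene in place of the gas phase moves the barrier, counted from the reactant at its lowest located minimum, by 0.0 kcal/mol: the two values count as about the same.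

B: And the choice of functional and basis?

A: Level after level on the same structures (the saddle point and the minima on both sides, from B3LYP-D3(BJ)/def2-SVP), the barrier in free energy (harmonic, 1 M) above the minimum at the reactant end of the path in the gas phase reads 25.1 kcal/mol at B3LYP-D3(BJ)/def2-SVP, 26.2 kcal/mol at B3LYP/6-31G(d), 22.4 kcal/mol at B3LYP-D3(BJ)/6-31G(d), 25.8 kcal/mol at B3LYP-D3(BJ)/def2-TZVP and 31.2 kcal/mol at ωB97M-V/def2-TZVP. The blind forecast of 28.0 kcal/mol for the barrier in free energy (harmonic, 1 M) above the minimum at the reactant end of the path at ωB97M-V/def2-TZVP//B3LYP-D3(BJ)/def2-SVP in the gas phase lies 3.2 kcal/mol under the calculated value.

B: What is the balance between the two ends?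

A: The calculation arrives at a reaction energy that comes to -1.5 kcal/mol in free energy (harmonic, 1 M) between the minima at the two ends of the path at ωB97M-V/def2-TZVP//B3LYP-D3(BJ)/def2-SVP in the gas phase.

B: Take the new bond next.

A: The optimised structures give C3-C6 measuring 1.52 Å at the product end of the path and C3-C6 measuring 2.10 Å at the transition state. The forecast of 2.25 Å for C3-C6 is 0.15 Å longer than the calculated value and counts as a hit.

B: And the bond to sulfur?

A: The path starts with S5-C8 measuring 1.85 Å at the reactant end of the path and reaches S5-C8 measuring 2.34 Å at the transition state. The forecast of 2.35 Å for S5-C8 is 0.01 Å longer than the calculated value and counts as a hit.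

B: How many stages does the path have?

A: Along the path the bonds change in one stage.

B: Then what does the electron count look like at the saddle point?

A: Bond orders are Wiberg bond orders in the IAO basis and charges are IAO charges, at B3LYP-D3(BJ)/def2-SVP. The saddle point carries a bond order of 0.40 for C3-C6 at the transition state and a bond order of 0.45 for S5-C8. Elsewhere in the ring it has a bond order of 1.43 for C2-S5, a bond order of 1.49 for C8-C1 and a bond order of 1.49 for C3-C2. The alkyne bond stands with a bond order of 2.26 for C1-C6.

B: What happens on the sulfur?

A: The calculation has S5 with a charge of 0.17 e at the reactant end of the path and S5 with a charge of 0.00 e at the transition state.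

B: How far along the path does that put the saddle point?

A: C3-C6 has covered 40% of the way to its product bond order. S5-C8 has covered 53% of the way to its product bond order. Over both, the two forming and breaking bonds have made 47% of their change in bond order on average. The blind forecast that the transition state would be central holds: the transition state is central.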